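`C[C:1]#[N:2].N[C:9](=O)[OH:3]`

Both reactions pair the same nitrile, `CC#N`, with an acid whose carbonyl carbon C9 carries a hydroxyl group through O3. In the amino member the acid is `N[C:9](=O)[OH:3]`, and an amino group stands on C9. In the methyl member the acid is `C[C:9](=O)[OH:3]`, and a methyl group stands on C9. The varied group thus sits directly on a reacting atom. Written with labels, the amino case is `C[C:1]#[N:2].N[C:9](=O)[OH:3]>>C/[C:1](=[N:2]/[C:9](N)=O)[OH:3]`. Between reactants and product, N2-C9 forms, C1-O3 forms and C9-O3 breaks, and the four reacting atoms make up a ring of four at the transition state. The hydroxyl hydrogen stays on O3 on both sides of the equation.

The forecaster reasoned that C9 would turn electron-deficient as it gave up O3. It expected the lone pair of the amino group to support that centre where a methyl group could do so only weakly. The forecaster thought that the same donation should weaken the breaking bond in the reactant. It reasoned that donation would also make C9 a poorer target for N2, but it judged this to be the weaker effect. The amino member was therefore expected to have the easier step.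

For the energies a convention is needed: what follows is electronic energy at B3LYP-D3/TZVP in the gas phase wherever nothing else is named, with each barrier counted from the separate reactants, each as the data set optimised it on its own. The energies are the RGD1 data set's own, at B3LYP-D3/TZVP; the set assigned each saddle point to its reaction with a trained classifier and reports no path followed from any of them at a DFT level; bond orders and charges are ours, at B3LYP-D3(BJ)/def2-SVP on the data set's geometries. On the two barriers the calculation gives that the barrier in electronic energy at B3LYP-D3/TZVP in the gas phase (above the separate reactants, each as the data set optimised it on its own) of the amino member lies 4.8 kcal/mol above that of the methyl member. On which member stands where: the blind forecast that the amino member would have the lower barrier does not hold: the barrier in electronic energy at B3LYP-D3/TZVP in the gas phase (above the separate reactants, each as the data set optimised it on its own) for the amino member, 55.5 kcal/mol, is higher than that for the methyl member, 50.7 kcal/mol. On the size of the gap: the blind forecast of 3.0 kcal/mol for the gap by which the amino member would lie below the other, both barriers taken in electronic energy at B3LYP-D3/TZVP in the gas phase (above the separate reactants, each as the data set optimised it on its own), came out 7.8 kcal/mol too large.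

The two saddle points can now be set side by side; by bond order is meant the Wiberg bond order in the IAO basis, at B3LYP-D3(BJ)/def2-SVP on the data set's geometries. The varied group stands on C9. The bond to ask about at once is C9-O3, the one that breaks. The calculation gives that the share of its change in bond order that C9-O3 has made at the transition state of the methyl member, 58%, and that at the transition state of the amino member, 56%, are about the same. The other bond at C9 is the new one to N2, and here the share of its change in bond order that C9-N2 has made at the transition state of the methyl member, 37%, and the share of its change in bond order that N2-C9 has made at the transition state of the amino member, 35%, are about the same. Within each member the breaking bond can be held against the forming ones. At the transition state of the amino member, C9-O3 is further along than N2-C9, and at the transition state of the amino member, C1-O3 is less advanced than C9-O3. At the transition state of the methyl member, C9-O3 is further along than C9-N2, and at the transition state of the methyl member, O3-C1 is less advanced than C9-O3. The remaining new bond joins O3 to the nitrile carbon: C1-O3 stands at 40% of its change in bond order at the transition state of the amino member, while O3-C1 stands at 35% of its change in bond order at the transition state of the methyl member.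

Averaged over the three bonds, the mean share of their change in bond order that the three forming and breaking bonds have made at the transition state of the methyl member, 43%, and that at the transition state of the amino member, 44%, are about the same, and the transition state is central in both members. On how evenly the bonds change, the synchronicity at the transition state of the methyl member, 0.83, and that at the transition state of the amino member, 0.86, are about the same. What remains is the product side, where the calculation gives that the reaction energy in electronic energy at B3LYP-D3/TZVP in the gas phase (between the molecules of the two sides, each as the data set optimised it on its own) for the amino member, -21.4 kcal/mol, is lower than that for the methyl member, -14.1 kcal/mol.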